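`C[Se@@:7]([CH2:5][C:6](C(F)(F)C(F)(F)F)=[CH2:2])=[O:1]`

Let us begin with the one thing we change: the group on C6. On the board we write the pentafluoroethyl member, `C[Se@@:7]([CH2:5][C:6](C(F)(F)C(F)(F)F)=[CH2:2])=[O:1]`, and beside it the oxazol-2-yl member, `C[Se@@:7]([CH2:5][C:6](c1ncco1)=[CH2:2])=[O:1]`. Nothing else differs between the two.

Now we draw the step for the pentafluoroethyl member: `C[Se@@:7]([CH2:5][C:6](C(F)(F)C(F)(F)F)=[CH2:2])=[O:1]>>C[Se:7][O:1][CH2:2][C:6](C(F)(F)C(F)(F)F)=[CH2:5]`. The oxazol-2-yl member carries the same labels on its reacting atoms. C2-O1 forms and C5-Se7 breaks. C2-C6 drops to a single bond, C6-C5 rises to a double bond, and Se7-O1 drops to a single bond. O1, Se7, C5, C6 and C2 make up a ring of five atoms at the transition state.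

Where does the varied group stand in all this? C6 keeps its three neighbours throughout the step. The group therefore sits on the middle carbon, next to C2, where a bond forms, and next to C5, where a bond breaks.

That leaves us with some open questions. What does the change at C6 do to the barrier? Does it reach C2-O1, or C5-Se7, or the charges on the reacting atoms? Does it alter the balance between those two bonds? And what happens at the end of the step?

We need a convention for the energies: the level is ωB97M-V/def2-TZVP//B3LYP-D3(BJ)/def2-SVP in the gas phase and the energies are given in electronic energy, unless something else is named; a barrier is counted from the reactant at its lowest located minimum. In the calculation, from the oxazol-2-yl member to the pentafluoroethyl member the barrier in electronic energy above the reactant at its lowest located minimum at ωB97M-V/def2-TZVP//B3LYP-D3(BJ)/def2-SVP in the gas phase goes down by 1.5 kcal/mol, from 16.4 kcal/mol to 14.9 kcal/mol.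

Next we turn to the transition state of each member. By bond order is meant the Wiberg bond order in the IAO basis, by charge the IAO charge, at B3LYP-D3(BJ)/def2-SVP. Both carbons next to the group matter here, and we take the forming bond C2-O1, then the breaking bond C5-Se7, then the charges on C2, C5, Se7 and O1. The two members are about the same in the C2-O1 distance, the C5-Se7 distance, the charge on C2, the charge on C5, the charge on Se7 and the charge on O1, all at the transition state.

How evenly do the two bonds move within each member? At the transition state of the pentafluoroethyl member, C5-Se7 and C2-O1 are about equally far along, and C5-Se7 and C2-O1 are about equally far along at the transition state of the oxazol-2-yl member. And where on the path do these saddle points stand? The transition state is early in both members.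

At the end of the step we write `C=C(CO[Se]C)C(F)(F)C(F)(F)F` and `C=C(CO[Se]C)c1ncco1`, each with its new carbon-oxygen bond. The reaction energy in electronic energy between the separate, relaxed molecules of the two sides at ωB97M-V/def2-TZVP//B3LYP-D3(BJ)/def2-SVP in the gas phase for the oxazol-2-yl member, -12.0 kcal/mol, is higher than that for the pentafluoroethyl member, -13.8 kcal/mol.

A second pair of barriers goes on the board: the barrier in electronic energy above the reactant at its lowest located minimum at B3LYP-D3(BJ)/def2-SVP in the gas phase for the pentafluoroethyl member, 7.2 kcal/mol, is lower than that for the oxazol-2-yl member, 9.2 kcal/mol.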